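In `C/[N+:2]([CH2-:1])=[CH:4]/C#N.C/[CH:3]=[CH:6]/[N+](=O)[O-]>>C[N:2]1[CH2:1][C@@H:3](C)[C@H:6]([N+](=O)[O-])[C@@H:4]1C#N` the bonds to make are C4-C6 and C1-C3, and C6-C3 drops to a single bond. As drawn, from left to right, this step is a 1,3-dipolar cycloaddition of an azomethine ylide to an alkene.

The ylide is `[CH2-:1]/[N+:2](C)=[CH:4]\C#N`. Its three-atom core runs from C1 through N2 to C4. C1 is a methylene end with two hydrogens and the formal minus charge. N2 carries the formal plus charge and a methyl group, and it is drawn with a double bond to C4. C4 bears one hydrogen and the cyano group. The alkene is `C/[CH:3]=[CH:6]/[N+](=O)[O-]`. Its double bond joins C3, which bears one hydrogen and a methyl group, to C6, which bears one hydrogen and the nitro group, and these two groups stand trans across that double bond as drawn.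

The labels give the pairing: C1 bonds to the methyl-bearing C3, and C4 bonds to the nitro-bearing C6. Each end of the ylide thus meets one end of the alkene. The saddle point of this step has the exo shape.

The product is `C[C@@H:3]1[CH2:1][N:2](C)[C@@H:4](C#N)[C@H:6]1[N+](=O)[O-]`. What is new in it is a five-membered ring of N2, C1, C3, C6 and C4. N2 is now a neutral ring nitrogen with three single bonds, one of them to its methyl group, and the formal charges of the ylide are gone. The cyano and nitro groups stand on neighbouring ring carbons, and the methyl group stands on the ring carbon next to the nitro-bearing one.

The geometries come from B3LYP-D3(BJ)/def2-SVP; the barriers, electronic energies in the gas phase, count from the complex of the two partners. The two molecules first bind to a complex that lies 1.3 kcal/mol below them at B3LYP/def2-SVP; from the separated molecules the saddle point stands at 7.8 kcal/mol: the barriers here count from the complex, where the climb starts. Keep basis-set superposition in mind: with a double-zeta basis, partners that sit close use each other's basis functions, so the complex and the saddle point both come out a few kcal/mol too low relative to the separated molecules. This step's barrier reads 9.1 kcal/mol at B3LYP/def2-SVP and 4.3 kcal/mol at B3LYP-D3(BJ)/def2-SVP, a move by -4.8 kcal/mol. The class's own record, 308 steps computed alike: a median move of -2.1 kcal/mol, eight of ten from -3.2 kcal/mol to -1.3 kcal/mol: this step lies under the lower end of that span. For a next step of this class computed alike: add the class's median to the barrier at B3LYP/def2-SVP and allow for 1.1 kcal/mol: in eight of ten or more of these steps the sum lay that near the barrier at B3LYP-D3(BJ)/def2-SVP. This step's own sum, 7.0 kcal/mol, misses its barrier at B3LYP-D3(BJ)/def2-SVP by 2.7 kcal/mol: more than the allowance; with nothing added the two barriers lie 4.8 kcal/mol apart; this step is one of the 308 steps counted.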